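What could the forecaster see, and what not? It saw the two drawn structures, the list of bonds that change, and the name of the method; it saw no number. The reactant is `C=C(C[CH:1]=[O:6])[C:2](C)([OH:5])[CH3:7]` and the product is `C=C(C[CH:1]([OH:6])[CH3:7])[C:2](C)=[O:5]`. Read off the drawings, a methyl carbon changes its neighbour and a hydroxyl hydrogen changes its oxygen. C7-C2 breaks and C1-C7 forms. O5-H5 breaks and O6-H5 forms. In the product C2 carries a ketone oxygen, O5, and C1 carries a hydroxyl group on O6. The reacting atoms C1, C7, C2, O5, H5 and O6 make a ring of six.

What has to be known to guess a barrier from that alone? The forecaster reasoned that a methyl carbon shared between two carbons would need long partial bonds on both sides. It thought that such an arrangement would be costly, even with the hydrogen helping between the two oxygens. The barrier was therefore expected to be high. On the balance of the two sides, the forecaster judged that the gain from ketone over aldehyde would roughly cancel against the change of alcohol. From that near balance, and from the symmetric look of the exchange, it inferred that the transition state should sit in the middle. The departing methyl bond C7-C2 was expected to be long, and H5 was expected to be roughly shared between O5 and O6.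

Whose numbers answer this? The RGD1 data set gives the energies, at B3LYP-D3/TZVP; ours, on the set's geometries, are the bond orders and charges, at B3LYP-D3(BJ)/def2-SVP; the set assigned the saddle point to this reaction with a trained classifier, and it reports no path followed from it at a DFT level. On the convention: energies are given in electronic energy at B3LYP-D3/TZVP in the gas phase, unless something else is named, and a barrier is counted from the reactant as the data set optimised it on its own.

The geometry comes before any energy. Where do the four atoms pairs stand at the saddle point? The calculation gives lengths of 2.18 Å for C1-C7 and 1.32 Å for O6-H5 and 2.33 Å for C7-C2 and 1.10 Å for O5-H5 at the transition state. Lengths alone say nothing on shares of change, and for that a definition is needed: by bond order is meant the Wiberg bond order in the IAO basis, by charge the IAO charge, at B3LYP-D3(BJ)/def2-SVP on the data set's geometries. For the carbon pair the calculation gives a C7-C2 bond order of 0.35 at the transition state and a C1-C7 bond order of 0.41. On the two bonds that break: the bond order of O5-H5 at the transition state, 0.53, is larger than that of C7-C2, 0.35. How far has each bond come? On the methyl side, C7-C2 has made 65% of its change in bond order at the transition state, and C1-C7 has made 41% of its change in bond order. On the hydrogen side, O5-H5 has made 36% of its change in bond order, and O6-H5 has made 34% of its change in bond order. Across the four bonds, on average the four forming and breaking bonds stand at 44% of their change in bond order. What does the migrating carbon carry? The calculation gives a charge of -0.55 e on C7, beside a charge of 0.34 e on C2.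

Now the heights. How high is the climb? The calculation gives a barrier in electronic energy at B3LYP-D3/TZVP in the gas phase (above the reactant as the data set optimised it on its own) that comes to 61.1 kcal/mol. How do the two sides compare? The calculation gives a reaction energy of -9.8 kcal/mol in electronic energy at B3LYP-D3/TZVP in the gas phase (between the molecules of the two sides, each as the data set optimised it on its own). At this level the reaction lies further downhill than the near balance that the forecaster expected. And the way back? For it the calculation gives a reverse barrier in electronic energy at B3LYP-D3/TZVP in the gas phase (above the product as the data set optimised it on its own) that comes to 70.9 kcal/mol.

The verdicts come item by item. On the place of the saddle point: the blind forecast that the transition state would be central holds: the saddle point is central. On the breaking carbon-carbon bond: the blind forecast of 2.20 Å for C7-C2 at the transition state is 0.13 Å shorter than the calculated value and counts as a hit. On the breaking bond to hydrogen: the forecast of 1.25 Å for O5-H5 is 0.15 Å longer than the calculated value and counts as a hit. On the barrier: the blind forecast of 50.0 kcal/mol for the barrier in electronic energy at B3LYP-D3/TZVP in the gas phase (above the reactant as the data set optimised it on its own) lies 11.1 kcal/mol under the calculated value.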